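`C[C:2](=[C:5](C)[CH3:3])[NH:9][C:7](N)=O`

The single change between our two structures is the group on C2: a methyl group in `C[C:5]([CH3:3])=[C:2](C)[NH:9][C:7](N)=O`, a hydrogen in `C[C:5]([CH3:3])=[CH:2][NH:9][C:7](N)=O`. We call them the methyl member and the hydrogen member. Nothing else differs between them. In each, C5 carries a methyl group and C3, and C7 is the carbonyl carbon of the urea unit on N9.

Let us write out the step for the methyl member: `C[C:2](=[C:5](C)[CH3:3])[NH:9][C:7](N)=O>>[H]/[N:9]=[C:2](\C)[C:5](C)=[CH2:3].N[CH:7]=O`. Reading the labels across the arrow, H3 moves from C3 to C7. C7-H3 forms, C3-H3 breaks and N9-C7 breaks. C3-C5 rises to a double bond, C2-C5 drops to a single bond and N9-C2 rises to a double bond. At the transition state the reacting atoms H3, C3, C5, C2, N9 and C7 form a ring of six atoms.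

So where does the change sit? C2 is one of the ring atoms, and it neither makes a new partner nor parts from an old one. Its neighbour N9 does lose a bond, and both bonds of C2 inside the ring change order. That leaves us two questions on the board. What does the group on C2 do to the barrier? And what does it do to N9-C7, the breaking bond nearest to it?

For the energies, the level is ωB97M-V/def2-TZVP//B3LYP-D3(BJ)/def2-SVP in the gas phase and the energies are given in electronic energy, unless something else is named; a barrier is counted from the minimum at the reactant end of the path. Turning to the barrier itself, going from the hydrogen member to the methyl member lowers the barrier in electronic energy above the minimum at the reactant end of the path at ωB97M-V/def2-TZVP//B3LYP-D3(BJ)/def2-SVP in the gas phase by 2.5 kcal/mol, from 72.6 kcal/mol to 70.1 kcal/mol.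

Now each transition state in turn. For how far each bond has come, the bond orders are of Wiberg's kind, in the IAO basis, at B3LYP-D3(BJ)/def2-SVP. We begin at the nitrogen next to C2. How long is N9-C7 in each member? N9-C7 at the transition state of the hydrogen member, 2.11 Å, is longer than that bond at the transition state of the methyl member, 2.05 Å. And how does that bond stand against C3-H3 within each member? N9-C7 is further along than C3-H3 at the transition state of the methyl member, and at the transition state of the hydrogen member, C3-H3 is less advanced than N9-C7.

Then the moving hydrogen, further from the change. Where does H3 stand between C3 and C7 in each member? C3-H3 at the transition state of the methyl member, 1.33 Å, is shorter than C7-H3, 1.38 Å, and C3-H3 at the transition state of the hydrogen member, 1.33 Å, is shorter than C7-H3, 1.37 Å.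

Setting the two saddle points side by side, the two members are about the same in the C7-H3 distance, the C3-H3 distance, the share of its change in bond order that C7-H3 has made, the share of its change in bond order that C3-H3 has made and the share of its change in bond order that N9-C7 has made, all at the transition state. As for their place on the path, the transition state is central in both members.

One question remains on the board. Where does each step end? The reaction energy in electronic energy between the minima at the two ends of the path at ωB97M-V/def2-TZVP//B3LYP-D3(BJ)/def2-SVP in the gas phase for the methyl member, 24.3 kcal/mol, is lower than that for the hydrogen member, 26.4 kcal/mol.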